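Which bonds are made and broken in `C=C/[CH:2]=[CH:5]\[CH:3]=[CH:9]/[C:7](C)=[O:6]>>C=C[C@H:2]1[CH:5]=[CH:3][CH:9]=[C:7](C)[O:6]1`, and what does the calculation say of its two sides?

The bond to be made is C2-O6, which joins C2, the carbon that bears the vinyl group, to O6, the carbonyl oxygen.

The step drawn here, read from left to right, is a 6 pi electrocyclic ring closure.

The left side is one open-chain molecule, a methyl ketone whose carbonyl carbon C7 ends a run of alternating double and single bonds, with the vinyl group at the other end of that run. The right side is also one molecule, a six-membered ring holding one oxygen atom. In the product, C2-C5 drops to a single bond, C3-C9 drops to a single bond, and C7-O6 drops to a single bond. C5-C3 rises to a double bond, and C9-C7 rises to a double bond. At the reacting atoms, C2 bears the vinyl group and is a stereocentre in the product as drawn, and C7 bears the methyl group.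

A single level serves throughout, B3LYP-D3(BJ)/def2-SVP in the gas phase, for geometries and harmonic frequencies too; the class is one in which one molecule becomes another; a reaction energy here is the product side's energy less the reactant side's, taken between the reactant and the product, each at its lowest located minimum. This step's reaction energy is 5.3 kcal/mol in electronic energy and 6.5 kcal/mol with zero-point energy: a correction of +1.2 kcal/mol. The correction is a change in zero-point energy, the energy that every vibration keeps even at absolute zero: as many molecules leave as entered, and what changes is how stiff the vibrations are. Class aside, over 14,077 computed steps in which one molecule becomes another, none larger than 26 non-hydrogen atoms, 0.0 kcal/mol is the median correction, and from -0.9 kcal/mol to +1.8 kcal/mol lie four in five; for any such step of a class not counted here the electronic reaction energy stands as the estimate; margin 1.8 kcal/mol. Within the class, over 178 counted steps, the correction has its median at +1.9 kcal/mol; +1.6 kcal/mol to +2.1 kcal/mol holds four of five; the step told here stands under that range. With the class known, add 1.9 kcal/mol to a further step's electronic reaction energy to get the one with zero-point energy, with a margin of 0.3 kcal/mol, as far as that range reaches from the median; both margins are on the correction between the two kinds of energy, neither on the level's own error. Worked on this step, the rule by the count of molecules keeps 5.3 kcal/mol; computed: 6.5 kcal/mol; 1.2 kcal/mol apart, inside the count's margin of 1.8 kcal/mol. With the class's median instead, 5.3 kcal/mol plus 1.9 kcal/mol makes 7.2 kcal/mol, 0.7 kcal/mol away from the computed 6.5 kcal/mol, outside the class's margin of 0.3 kcal/mol; the nearer estimate is the class's.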